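The question is which bonds change in `[CH:3]#[N+:1][CH2-:8].CO[C@H](C)[CH:6]=[O:2]>>CO[C@H](C)[C@H:6]1[CH:3]=[N:1][CH2:8][O:2]1`, and what the calculation gives for this step and for a further step of its class. C3-C6 and C8-O2 form, and C6-O2 drops to a single bond. As drawn, from left to right, this step is a 1,3-dipolar cycloaddition of a nitrile ylide to a carbonyl group. The ylide `[CH:3]#[N+:1][CH2-:8]` is a chain of three heavy atoms: C3 carries one hydrogen and a triple bond to N1, N1 bears the formal positive charge, and C8, a methylene end, bears the formal negative charge. Its partner `CO[C@H](C)[CH:6]=[O:2]` is an aldehyde: C6 carries one hydrogen and a double bond to O2, and is attached to a stereocentre bearing a methoxy group and a methyl group. The product `CO[C@H](C)[C@H:6]1[CH:3]=[N:1][CH2:8][O:2]1` is neutral and has a five-membered ring of C6, C3, N1, C8 and O2. In it, C3 and N1 are joined by a double bond, C8 is a methylene group between N1 and O2, and C6 is a new stereocentre bearing the side chain.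

Both levels are run on one set of geometries, from B3LYP-D3(BJ)/def2-SVP; reaction energies are differences between the separate, relaxed molecules of the two sides; the energies are electronic, in the gas phase. For this step the calculation gives a reaction energy of -62.0 kcal/mol at M06-2X/def2-TZVP and of -63.1 kcal/mol at ωB97M-V/def2-TZVP; that is a shift of -1.1 kcal/mol. Over 51 counted steps of this class, the same change of level shifts the reaction energy by -1.4 kcal/mol in the median, by -1.8 kcal/mol to -1.0 kcal/mol in eight of ten; among those counted, this step lies inside that span. For a further step in this class, take 1.4 kcal/mol off the value at M06-2X/def2-TZVP, and the result estimates that step's reaction energy at ωB97M-V/def2-TZVP, with a margin of 0.4 kcal/mol, that span's farthest reach from its median; such a margin covers the move from one level to the other and says nothing of the error left at the second. On this step: -62.0 kcal/mol less 1.4 kcal/mol gives -63.4 kcal/mol, against -63.1 kcal/mol at ωB97M-V/def2-TZVP, a gap of 0.3 kcal/mol, inside the margin.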